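`CC(=O)c1ccc([C:2]2=[CH:3][CH:9]=[CH:7][CH2:1][S:5]2)cc1>>CC(=O)c1ccc([C:2](/[CH:3]=[CH:9]\[CH:7]=[CH2:1])=[S:5])cc1`

`COC(=O)[C:2]1=[CH:3][CH:9]=[CH:7][CH2:1][S:5]1>>COC(=O)[C:2](/[CH:3]=[CH:9]\[CH:7]=[CH2:1])=[S:5]`

The two reactions shown share their class: either one, taken from left to right as drawn, is a six-electron ring opening of a 2H-thiopyran, in which the bond from sulfur to the saturated ring carbon breaks, to an open-chain thiocarbonyl compound with a cis middle double bond.

The single change between the two reactions is the group on C2: the 4-acetylphenyl member carries a 4-acetylphenyl group there, the methoxycarbonyl member a methoxycarbonyl group. The left-hand side of each reaction is a ring of six atoms, one sulfur and five carbons. In this ring, S5 is bonded to C1 and to C2, and the double bonds are C3-C2 and C7-C9. The right-hand side of each reaction is an open chain that runs from C1 through C7, C9 and C3 to C2 and ends at S5 as a thiocarbonyl group. The bond changes are the same in both members. S5-C1 breaks, and the ring is gone. S5-C2 rises to a double bond, C1-C7 rises to a double bond, and C9-C3 rises to a double bond. C7-C9 drops to a single bond, and C3-C2 drops to a single bond. On both sides the changed group is bonded directly to C2, an atom whose bonds change: C2 is the ring carbon bonded to S5 on the left-hand side and the thiocarbonyl carbon on the right-hand side. In the methoxycarbonyl member, the carbonyl carbon of the ester group is attached to C2. In the 4-acetylphenyl member, a carbon of the benzene ring is attached to C2, and the acetyl group stands at the para position of that ring, further off from the atoms whose bonds change.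

What is compared throughout is the electronic reaction energy in the gas phase; one definition serves both members: right-hand side less left-hand side, taken between the reactant and the product, each at its lowest located minimum; lower means further towards the negative; at 1.0 kcal/mol or less apart, two reaction energies are too close to call; the structures of reactants and products were optimised once, at B3LYP-D3(BJ)/def2-SVP, and both levels use them. The 4-acetylphenyl member has a reaction energy of 16.1 kcal/mol at B3LYP-D3(BJ)/def2-SVP, the methoxycarbonyl member one of 19.2 kcal/mol; the 4-acetylphenyl member's reaction energy is the lower of the two, by 3.1 kcal/mol. At B3LYP-D3(BJ)/def2-TZVP the reaction energy of the 4-acetylphenyl member is 15.6 kcal/mol and that of the methoxycarbonyl member 19.9 kcal/mol; the difference comes to 4.3 kcal/mol, and the lower value belongs to the 4-acetylphenyl member. On paper, the methoxycarbonyl member's reaction forwards and the 4-acetylphenyl member's backwards add up to an exchange, whose energy is the methoxycarbonyl member's reaction energy less the 4-acetylphenyl member's. Putting B3LYP-D3(BJ)/def2-TZVP in place of B3LYP-D3(BJ)/def2-SVP shifts the 4-acetylphenyl member's reaction energy by -0.5 kcal/mol and the methoxycarbonyl member's by +0.7 kcal/mol; that takes the difference from +3.1 kcal/mol to +4.3 kcal/mol: a change of 1.2 kcal/mol. The count for this class covers 263 pairs built from 242 reactions: a pair's difference changes by a median of 0.4 kcal/mol, against 0.6 kcal/mol for a reaction energy alone, both as sizes; in eight pairs out of ten the change is 0.7 kcal/mol or less; of 222 pairs with a lower member at B3LYP-D3(BJ)/def2-SVP, that member is still the lower at B3LYP-D3(BJ)/def2-TZVP in 216, the other one in none, and the call is too close in 6; this pair is one of the pairs counted for the class. In the case of one more pair from this class, the difference at B3LYP-D3(BJ)/def2-TZVP can be put equal to the one at B3LYP-D3(BJ)/def2-SVP, a rule that is off by 0.7 kcal/mol or less eight times out of ten; the ranking is kept in 216 of 222 ranked pairs; a difference changes by 0.4 kcal/mol in the median, a reaction energy on its own shifts by 0.6 kcal/mol: more, though not twice as much; agreement between the two settings is counted; the accuracy of either level is a separate matter. This pair's own difference changes by 1.2 kcal/mol between the two settings, outside the rule's 0.7 kcal/mol; the ranking is the same both times: the 4-acetylphenyl member lies lower at B3LYP-D3(BJ)/def2-SVP and at B3LYP-D3(BJ)/def2-TZVP.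

How often such an estimate holds was counted on some computed cases of the class; for further cases it may hold less often.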